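`CC(C)(c1ccc(Cl)cc1)[C:5]#[CH:3].C[S:8][OH:1]`

Two bonds have to be made and one has to be broken: C5-H1 and C3-S8 form, and O1-H1 breaks. Here is the reaction as drawn, so that you can find those atoms for yourself: `CC(C)(c1ccc(Cl)cc1)[C:5]#[CH:3].C[S:8][OH:1]>>CC(C)(c1ccc(Cl)cc1)/[CH:5]=[CH:3]/[S@:8](C)=[O:1]`. What do you see on the left? One partner is a terminal alkyne, with C5 and C3 joined by a triple bond and C5 carrying a carbon with two methyl groups and a chlorophenyl ring. In the other partner, S8 carries a methyl group and O1, and O1 carries H1. And on the right? C5 and C3 are joined by a double bond, the former H1 is bonded to C5, S8 is bonded to C3, and O1 is doubly bonded to S8.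

The step drawn here, read from left to right, is a syn addition of a sulfenic acid to an alkyne over five centres, giving the vinyl sulfoxide.

The saddle point and the minima on both sides were optimised at B3LYP-D3(BJ)/def2-SVP. Every other level you meet in this case is a single point on those same structures. What is open, then? How high is the barrier of this step, and how far does that number differ from one level to the next? And what is the reaction energy at each level?

Energies are given in electronic energy at B3LYP-D3(BJ)/def2-SVP in the gas phase, unless something else is named, and a barrier is counted from the separated molecules.

Take the shifts before the barriers, and take the three other levels one at a time. In electronic energy in the gas phase, the change from B3LYP-D3(BJ)/def2-SVP to M06-2X/6-311+G(d,p)//B3LYP-D3(BJ)/def2-SVP raises the barrier, counted from the separated molecules, by 9.0 kcal/mol. Turn to the next one: in electronic energy in the gas phase, the change from B3LYP-D3(BJ)/def2-SVP to ωB97M-V/def2-TZVP//B3LYP-D3(BJ)/def2-SVP raises the barrier, counted from the separated molecules, by 6.0 kcal/mol. And the third: in electronic energy in the gas phase, the change from B3LYP-D3(BJ)/def2-SVP to ωB97X-D/def2-TZVP//B3LYP-D3(BJ)/def2-SVP raises the barrier, counted from the separated molecules, by 5.6 kcal/mol.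

Now you are ready for the barriers themselves, in the same order, with the geometry's own level at the head. Keeping the structures of the saddle point and of the minima on both sides as B3LYP-D3(BJ)/def2-SVP gave them, the barrier in electronic energy above the separated molecules in the gas phase is 9.0 kcal/mol at B3LYP-D3(BJ)/def2-SVP, 18.0 kcal/mol at M06-2X/6-311+G(d,p), 15.0 kcal/mol at ωB97M-V/def2-TZVP and 14.6 kcal/mol at ωB97X-D/def2-TZVP.

What about the energy of the reaction itself? Keep the same order of levels, and begin again with the level of the geometry. The calculation gives a reaction energy of -26.3 kcal/mol at B3LYP-D3(BJ)/def2-SVP in the gas phase, in electronic energy, between the separate, relaxed molecules of the two sides. Next in line stands a reaction energy of -20.1 kcal/mol at M06-2X/6-311+G(d,p)//B3LYP-D3(BJ)/def2-SVP in the gas phase, in electronic energy, between the separate, relaxed molecules of the two sides. Then comes a reaction energy of -31.0 kcal/mol at ωB97M-V/def2-TZVP//B3LYP-D3(BJ)/def2-SVP in the gas phase, in electronic energy, between the separate, relaxed molecules of the two sides. The last entry for this step is a reaction energy of -32.9 kcal/mol at ωB97X-D/def2-TZVP//B3LYP-D3(BJ)/def2-SVP in the gas phase, in electronic energy, between the separate, relaxed molecules of the two sides.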